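`[CH2:7]=[N+:8]=[N-:4].C[C:9](C)=[CH:2]C=O>>C[C:9]1(C)[CH2:7][N:8]=[N:4][C@@H:2]1C=O`

`[CH2:7]=[N+:8]=[N-:4].CC(=O)O[CH:2]=[C:9](C)C>>CC(=O)O[C@@H:2]1[N:4]=[N:8][CH2:7][C:9]1(C)C`

Each of the two reactions drawn here, read from left to right, is a 1,3-dipolar cycloaddition of a diazo compound to an alkene.

The formyl member and the acetoxy member share the same diazo partner and the same alkene core. Diazomethane, drawn with a positive formal charge on N8 and a negative one on N4, supplies the chain C7-N8-N4, with C7 as its methylene end. The alkene carbons are C9, which carries two methyl groups, and C2, which carries one hydrogen. In both reactions, two new bonds form: C7-C9 and N4-C2. C7-N8 drops to a single bond, and so does C9-C2. N8-N4 is drawn double on both sides.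

The one group that is changed stands on C2, an atom that gains a bond, and next to C9. In the formyl member, it is a formyl group, joined to C2 through its carbon; the alkene partner is an unsaturated aldehyde. In the acetoxy member, it is an acetoxy group, joined to C2 through an oxygen atom; the alkene partner is an enol ester. Each product is a five-membered ring of three carbons and two nitrogens, running C7, N8, N4, C2, C9. C9 bears both methyl groups, and C2, a stereocentre as drawn, bears the changed group.

Every barrier below is an electronic energy at B3LYP-D3(BJ)/def2-SVP; either member's barrier starts from the separated molecules; no lower barrier is named where the two lie within 1.0 kcal/mol; one set of geometries, from the gas phase, serves both media.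

The barriers in the gas phase are 10.4 kcal/mol for the formyl member and 17.5 kcal/mol for the acetoxy member, a gap of 7.1 kcal/mol with the formyl member as the lower.

In a conductor-like polarizable continuum model of acetonitrile the barrier is 9.6 kcal/mol for the formyl member and 17.4 kcal/mol for the acetoxy member: the formyl member has the lower barrier, by 7.8 kcal/mol.

With the change of medium the formyl member's barrier moves by -0.8 kcal/mol and the acetoxy member's by -0.1 kcal/mol; the gap between the two, counted as the acetoxy member's barrier less the formyl member's, changes from +7.1 kcal/mol to +7.8 kcal/mol, by 0.7 kcal/mol.

Among 122 counted pairs that 141 reactions of the class form, barriers move by 0.8 kcal/mol in the median, gaps by 0.5 kcal/mol, each taken without its sign; in eight of ten pairs the gap moves by 1.1 kcal/mol at most; counted over the 101 pairs whose gap is called in the gas phase: the same order in the conductor-like model of acetonitrile in 96, the other order in none, too close to call in 5; this pair is one of those counted.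

If a further pair of this class is in question, the gap in the gas phase stands for the gap in the conductor-like model of acetonitrile, give or take 1.1 kcal/mol in eight cases of ten; against a gap's 0.5 kcal/mol, a barrier's own median move is 0.8 kcal/mol: more, but not twice as much; the 1.1 kcal/mol comes from the spread of the gaps' moves and says nothing of the error of the continuum model.

This pair's own move of the gap, 0.7 kcal/mol, lies within the 1.1 kcal/mol that covers eight cases of ten; the order of the two holds, with the formyl member the lower in the gas phase as in the conductor-like model of acetonitrile.

How often such an estimate holds was counted on some computed cases of the class; for further cases it may hold less often.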